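The starting material `Cc1cnc(N)o1` is a ring of five atoms holding one oxygen and one nitrogen, with an amino group on the carbon between the two heteroatoms and a methyl group on the carbon next to oxygen. With labels it is written `Cc1oc(N)[n:2][cH:6]1`. The ring nitrogen N2 carries no hydrogen in this drawing, and its ring neighbour C6 carries H6. In the product, `Cc1[o+]c(N)[nH:2][c-:6]1`, the former H6 stands on N2, C6 is drawn with a formal negative charge, and the ring oxygen with a formal positive one. Two bonds change: N2-H6 forms and C6-H6 breaks. N2 and C6 are bonded to one another, so the hydrogen passes between direct neighbours, and the reacting atoms form a ring of three atoms at the transition state.

What can be said about such a saddle point when nothing has been computed for it? One route is to place the reaction among others that undergo the same bond changes.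

What makes these reactions one class: N2-H6 forms, and C6-H6 breaks; one reactant molecule; the data set of Grambow, Pattanaik and Green, computed anew at B3LYP-D3(BJ)/def2-SVP. Nothing else is shared by rule. The numbers of the class are counted over 52 of the reactions of this class from the data set of Grambow, Pattanaik and Green that we have computed anew, drawn by lot, each with a path of our own that joins its two ends.

The geometry comes up as the opening question. How long are the two bonds to the migrating hydrogen at the saddle points of this set? The statistics show a median N2-H6 length of 1.18 Å at the transition states of the class, with a 10th-percentile N2-H6 length of 1.14 Å. For the other bond they show a 10th-percentile C6-H6 length of 1.35 Å. These are figures of a distribution and are not the lengths of the present saddle point. Carried over to the present case, the class card's estimate of 1.19 Å for N2-H6 at the transition state, made without this reaction, came out 0.03 Å too long. Likewise, the class card's estimate of 1.39 Å for C6-H6 at the transition state, made without this reaction, came out 0.01 Å too long. The optimised saddle point itself has N2-H6 at 1.16 Å and C6-H6 at 1.38 Å at the transition state. As to where it lies along the path, this is a central transition state.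

The energies need a convention, and throughout the level is ωB97M-V/def2-TZVP//B3LYP-D3(BJ)/def2-SVP in the gas phase and the energies are given in electronic energy, unless something else is named; a barrier is counted from the minimum at the reactant end of the path. How high does a hydrogen shift of this description lie? The distribution has a median barrier of the class of 75.6 kcal/mol in electronic energy above the minimum at the reactant end of the path. Its upper region is marked by a 90th-percentile barrier of the class of 88.1 kcal/mol. The median is the anchor, a property of the set and not of the molecule drawn above.

How does the transfer to this molecule turn out? In the comparison, the class card's estimate of 75.5 kcal/mol for the barrier in electronic energy above the minimum at the reactant end of the path at ωB97M-V/def2-TZVP//B3LYP-D3(BJ)/def2-SVP in the gas phase, made without this reaction, came out 12.6 kcal/mol too low. How reliable is such a procedure over the set from which it is drawn? The test of the card against itself yields a mean absolute error of 7.1 kcal/mol for the card's own estimate of the barrier in electronic energy (the median of the other members), each member left out in turn. In the same test, for 25% of the members the left-out estimate lies within two kcal/mol of the calculated barrier.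

What remains are the calculated energies of the case itself. The product, with its two formal charges, is reached with a reaction energy of 48.2 kcal/mol in electronic energy between the minima at the two ends of the path at ωB97M-V/def2-TZVP//B3LYP-D3(BJ)/def2-SVP in the gas phase. For the passage of H6 from C6 to N2 the calculation finds an 88.1 kcal/mol barrier in electronic energy above the minimum at the reactant end of the path at ωB97M-V/def2-TZVP//B3LYP-D3(BJ)/def2-SVP in the gas phase.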